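`N#C[C:8]#[N+:5][O-:1].C[C:9](C)=[N:7]C1CC1`

What exactly is meant by the barrier of this step, when one saddle point gets quoted with so many numbers?

Start with the ring of five atoms in which the bonds change: O1, N5 and C8 belong to one molecule, N7 and C9 to the other. The reaction as drawn is `N#C[C:8]#[N+:5][O-:1].C[C:9](C)=[N:7]C1CC1>>C[C:9]1(C)[O:1][N:5]=[C:8](C#N)[N:7]1C1CC1`. As drawn, from left to right, this step is a 1,3-dipolar cycloaddition of a nitrile oxide to an imine. C8-N7 and O1-C9 are the new bonds, N5-C8 goes from a triple to a double bond, and N7-C9 drops to a single bond. The cyano group stays on C8, the two methyl groups stay on C9, and the three-membered carbon ring stays on N7.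

There is one saddle point between the two ends, so what is open lies in the counting. How high does it stand in bare electronic energy? What becomes of that height as each further kind of energy comes in? And what do other levels of theory, or a solvent model, make of the same structures?

Each figure below is a barrier of that one saddle point, named by its kind of energy, its zero, its level and its medium. Energies are given in electronic energy at ωB97M-V/def2-TZVP//B3LYP-D3(BJ)/def2-SVP in the gas phase and a barrier is counted from the separated molecules, unless something else is named. For the step as a whole, the calculation finds a 7.6 kcal/mol barrier in electronic energy above the separated molecules at ωB97M-V/def2-TZVP//B3LYP-D3(BJ)/def2-SVP in the gas phase.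

Now go from one kind of energy to the next. Vibrations enter through the zero-point energy, and the step then shows a 7.5 kcal/mol barrier in electronic energy with zero-point energy above the separated molecules at ωB97M-V/def2-TZVP//B3LYP-D3(BJ)/def2-SVP in the gas phase. Enthalpy comes next, with a 7.3 kcal/mol barrier in enthalpy above the separated molecules at ωB97M-V/def2-TZVP//B3LYP-D3(BJ)/def2-SVP in the gas phase. Free energy is the next kind, and here the step stands at an 18.5 kcal/mol barrier in free energy (harmonic, 1 atm) above the separated molecules at ωB97M-V/def2-TZVP//B3LYP-D3(BJ)/def2-SVP in the gas phase.

The treatment of low modes after Grimme gives each vibration an entropy between that of a harmonic oscillator and that of a free rotor, closer to the rotor the softer the vibration, while zero-point energy and enthalpy stay harmonic. Treated that way, the saddle point has a 19.1 kcal/mol barrier in free energy (low modes after Grimme, 1 atm) above the separated molecules at ωB97M-V/def2-TZVP//B3LYP-D3(BJ)/def2-SVP in the gas phase. The standard state is the last choice in this series. With it changed, this treatment gives a 17.2 kcal/mol barrier in free energy (low modes after Grimme, 1 M) above the separated molecules at ωB97M-V/def2-TZVP//B3LYP-D3(BJ)/def2-SVP in the gas phase. The harmonic treatment then gives a 16.6 kcal/mol barrier in free energy (harmonic, 1 M) above the separated molecules at ωB97M-V/def2-TZVP//B3LYP-D3(BJ)/def2-SVP in the gas phase.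

The geometries stay, and the level of theory changes. Level after level on the same structures (the saddle point and the minima on both sides, from B3LYP-D3(BJ)/def2-SVP), the barrier in electronic energy above the separated molecules in the gas phase reads 5.1 kcal/mol at B3LYP-D3(BJ)/def2-SVP, 10.2 kcal/mol at M06-2X/def2-TZVP, 7.3 kcal/mol at ωB97X-D/6-311+G(d,p) and 7.6 kcal/mol at ωB97M-V/def2-TZVP. Against the level that made the geometries, in electronic energy in the gas phase, the change from B3LYP-D3(BJ)/def2-SVP to M06-2X/def2-TZVP//B3LYP-D3(BJ)/def2-SVP raises the barrier, counted from the separated molecules, by 5.1 kcal/mol. In the same comparison, in electronic energy in the gas phase, the change from B3LYP-D3(BJ)/def2-SVP to ωB97X-D/6-311+G(d,p)//B3LYP-D3(BJ)/def2-SVP raises the barrier, counted from the separated molecules, by 2.2 kcal/mol.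

Solvent comes last. For toluene, going from the gas phase to a conductor-like polarizable continuum model of toluene at B3LYP-D3(BJ)/def2-SVP, in electronic energy, moves the barrier, counted from the separated molecules, by 0.1 kcal/mol: the two values count as about the same. For acetonitrile, going from the gas phase to a conductor-like polarizable continuum model of acetonitrile at B3LYP-D3(BJ)/def2-SVP, in electronic energy, moves the barrier, counted from the separated molecules, by 0.2 kcal/mol: the two values count as about the same. The second model of acetonitrile gives this: going from the gas phase to the SMD (solvation model based on density) continuum model of acetonitrile at B3LYP-D3(BJ)/def2-SVP, in electronic energy, moves the barrier, counted from the separated molecules, by 0.6 kcal/mol: the two values count as about the same.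

The step leads to the ring `CC1(C)ON=C(C#N)N1C1CC1`. It closes with a reaction energy that comes to -32.8 kcal/mol in electronic energy between the minima at the two ends of the path at B3LYP-D3(BJ)/def2-SVP in the gas phase. It also has a reaction energy that comes to -43.9 kcal/mol in electronic energy between the minima at the two ends of the path at ωB97M-V/def2-TZVP//B3LYP-D3(BJ)/def2-SVP in the gas phase.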